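The drawing `Fc1cccc([C@H:6]2[CH2:4][CH:1]=[N:3]2)c1>>Fc1cccc(/[CH:6]=[N:3]/[CH:1]=[CH2:4])c1` puts a meta-fluorophenyl group and one hydrogen on C6, two hydrogens on C4, one hydrogen on C1, and nothing beyond its two ring bonds on N3. The step drawn here, read from left to right, is a four-electron ring opening of a 1-azetine.

The reactant is a four-membered ring made of C6, C4, C1 and N3. The ring holds one double bond, drawn between C1 and N3, with the other three ring bonds drawn single. C6 is the one stereocentre in the molecule, and the drawing fixes its configuration. C4 is a methylene carbon, joined to C6 on one side and to C1 on the other. The fluorine stands meta to the aryl carbon that bears C6, and none of the aryl atoms carries a label. Nothing joins the molecule from outside, and no hydrogen changes its atom: reactant and product are isomers.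

One bond breaks: C4-C6, between the methylene carbon and the carbon that bears the aryl group. C4-C1 rises to a double bond. N3-C6 rises to a double bond. C1-N3 drops to a single bond. No bond forms between atoms that were apart in the ring.

The product is an open chain. C6 now bears the aryl group and its hydrogen on a new double bond to nitrogen, drawn trans, and C4 is a terminal methylene on a new double bond to C1. The stereocentre at C6 is gone.

The geometries come from B3LYP-D3(BJ)/def2-SVP; the barriers, electronic energies in the gas phase, count from the reactant at its lowest located minimum. Between B3LYP-D3(BJ)/def2-SVP and ωB97M-V/def2-TZVP this step's barrier moves by +4.0 kcal/mol: from 26.2 kcal/mol to 30.2 kcal/mol. Of its class 328 steps are computed alike: for them that move has a median of +3.7 kcal/mol, and eight of ten lie between +2.7 kcal/mol and +5.3 kcal/mol: this step lies inside that span. Add the class's median to a barrier at B3LYP-D3(BJ)/def2-SVP: in eight of ten or more of these steps the sum lay within 1.6 kcal/mol of the barrier at ωB97M-V/def2-TZVP; on a next step of the class allow for as much. This step's own sum, 29.9 kcal/mol, misses its barrier at ωB97M-V/def2-TZVP by 0.3 kcal/mol: within the allowance.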